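The forecaster could see the two drawn molecules, the list of bonds that change, the level of theory and the medium; no energy, no geometry and no orbital of the calculation was before it. The drawing itself is quickly read: partner A is `[O-:3][N+:1]#[C:2]C(F)(F)F`, which bears N1, C2 and O3, and partner B is `COC(=O)[C:9]#[C:7]C(F)(F)F`, which bears C7 and C9. In partner A a trifluoromethyl group sits on C2, which is triply bonded to a positively charged N1, and N1 carries the negatively charged O3. In partner B the triple bond C7-C9 has a trifluoromethyl group on C7 and a methyl ester group on C9. The whole change is `FC(F)(F)[C:2]#[N+:1][O-:3].COC(=O)[C:9]#[C:7]C(F)(F)F>>COC(=O)[c:9]1[o:3][n:1][c:2](C(F)(F)F)[c:7]1C(F)(F)F`. C2-C7 forms and O3-C9 forms, so a ring closes, and the product `COC(=O)c1onc(C(F)(F)F)c1C(F)(F)F` is a five-membered ring with the oxygen and the nitrogen side by side.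

From this the forecaster reasoned toward a barrier. It thought that both partners are electron-poor, and that their frontier orbitals would therefore pair less well than those of an unlike pair. Against this the forecaster argued that dipoles of this kind are reactive by nature, and that the distortion cost should stay limited. The barrier was expected to land between these two considerations.

For the geometry the forecaster reasoned from polarity. It thought the carbon end of partner A to be its electrophilic terminus and the oxygen end its nucleophilic one. The forecaster assumed that the ester group polarises the triple bond so that C7 would be the carbon readier to take up electron density. The carbon-carbon contact was therefore expected to be the shorter of the two at the saddle point. The forecaster judged that the trifluoromethyl group on C7 would keep the difference between the two lengths limited. Both contacts were expected to remain long against their final values, and the saddle point was expected to lie on the reactant side of the path.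

The calculation can now be taken item by item, beginning with the geometry, where the reacting atoms form a ring of five atoms. The optimised saddle point has C2-C7 at 2.22 Å at the transition state, against C2-C7 at 1.43 Å at the product end of the path. On this length, the blind forecast of 2.20 Å for C2-C7 at the transition state came out 0.02 Å too short, which counts as a hit. The second contact appears as O3-C9 at 2.37 Å, with O3-C9 at 1.34 Å at the product end of the path as its end value. The blind forecast of 2.40 Å for O3-C9 at the transition state came out 0.03 Å too long, which counts as a hit.

How far the bonding has come is a separate question from the lengths, and it needs a definition: by bond order is meant the Wiberg bond order in the IAO basis, by charge the IAO charge, at B3LYP-D3(BJ)/def2-SVP. On that scale C2-C7 has made 22% of its change in bond order at the transition state, and O3-C9 has made 15% of its change in bond order. Within the two partners the saddle point shows a bond order of 2.10 for C2-N1 and a bond order of 2.51 for C7-C9. For the pair of new bonds, the two forming bonds have made 19% of their change in bond order on average. Regarding the position of the saddle point along the path, the blind forecast that the transition state would be early holds: the transition state is early.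

The energies remain, and their convention has to be fixed beforehand: barriers are counted from the separated molecules; unless something else is named they are given in electronic energy, in the gas phase, at PBE0-D3(BJ)/def2-TZVP//B3LYP-D3(BJ)/def2-SVP. A decomposition is available at the level of the geometry, where the 14.2 kcal/mol of electronic energy to distort partner A, the 7.5 kcal/mol of electronic energy to distort partner B and the electronic interaction energy of -15.0 kcal/mol between them add up to the barrier of 6.7 kcal/mol in electronic energy above the separated molecules at B3LYP-D3(BJ)/def2-SVP in the gas phase. The orbital energies of the separate partners bear on the pairing of frontier orbitals: the gap from the HOMO of partner A to the LUMO of partner B at B3LYP-D3(BJ)/def2-SVP, 6.2 eV, is smaller than the gap from the HOMO of partner B to the LUMO of partner A at B3LYP-D3(BJ)/def2-SVP, 7.5 eV. The dependence on the functional and the basis set is part of what the case shows, and keeping the structures of the saddle point and of the minima on both sides as B3LYP-D3(BJ)/def2-SVP gave them, the barrier in electronic energy above the separated molecules in the gas phase is 6.7 kcal/mol at B3LYP-D3(BJ)/def2-SVP, 4.5 kcal/mol at B3LYP-D3(BJ)/6-31G(d), 10.6 kcal/mol at ωB97X-D/def2-SVP, 14.3 kcal/mol at ωB97X-D/def2-TZVP and 10.1 kcal/mol at PBE0-D3(BJ)/def2-TZVP. The medium was also varied, and going from the gas phase to the SMD (solvation model based on density) continuum model of acetonitrile at B3LYP-D3(BJ)/def2-SVP, in electronic energy, raises the barrier, counted from the separated molecules, by 1.1 kcal/mol. The reference value of this discussion is a barrier in electronic energy above the separated molecules at PBE0-D3(BJ)/def2-TZVP//B3LYP-D3(BJ)/def2-SVP in the gas phase that comes to 10.1 kcal/mol. Set against that value, the blind forecast of 14.0 kcal/mol for the barrier in electronic energy above the separated molecules at PBE0-D3(BJ)/def2-TZVP//B3LYP-D3(BJ)/def2-SVP in the gas phase came out 3.9 kcal/mol too high.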